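Bonds to make and break in `FC(F)[C:7]#[N+:1][S-:5].C[C:2](C)=[CH:4]C1CC1>>C[C:2]1(C)[C:7](C(F)F)=[N:1][S:5][C@@H:4]1C1CC1`: C7-C2 and S5-C4 have to be made, C7-N1 drops to a double bond, C2-C4 drops to a single bond, and nothing breaks outright. The step drawn here, read from left to right, is a 1,3-dipolar cycloaddition of a nitrile sulfide to an alkene. Now the partners, one at a time. The nitrile sulfide is `FC(F)[C:7]#[N+:1][S-:5]`: a chain of three heavy atoms, C7, N1 and S5, with a triple bond between C7 and N1 and a single bond between N1 and S5. N1 bears a formal plus charge, S5 a formal minus charge. Beyond that chain, C7 carries one substituent, a difluoromethyl group, whose carbon has two fluorines and one hydrogen. S5 has no other neighbour. The alkene is `C[C:2](C)=[CH:4]C1CC1`, with its double bond between C2 and C4. C2 carries two methyl groups and no hydrogen. C4 carries one hydrogen and a cyclopropyl group, a three-membered carbon ring whose bonds stay off the list of changes. The product, `C[C:2]1(C)[C:7](C(F)F)=[N:1][S:5][C@@H:4]1C1CC1`, has a new five-membered ring of C2, C7, N1, S5 and C4: three carbons, one nitrogen, one sulfur. The formal charges are gone. C2 is now a quaternary carbon, bearing its two methyl groups, C7 and C4. C7 bears the difluoromethyl group. S5 sits between N1 and C4. C4, with its hydrogen and cyclopropyl group, is a stereocentre, drawn as one configuration. On geometries from B3LYP-D3(BJ)/def2-SVP throughout: electronic energies in the gas phase, with barriers from the complex of the two partners. From the separated molecules this step's barrier at M06-2X/def2-TZVP reads 9.8 kcal/mol; they first bind to a complex 6.9 kcal/mol below them, and from that complex the barriers here are counted. This step's barrier reads 16.7 kcal/mol at M06-2X/def2-TZVP and 16.0 kcal/mol at ωB97M-V/def2-TZVP, a move by -0.7 kcal/mol. Of its class 667 steps are computed alike: for them that move has a median of -0.9 kcal/mol, and eight of ten lie between -1.5 kcal/mol and -0.3 kcal/mol: this step lies inside that span. In eight of ten or more of these steps the class's median, added to the barrier at M06-2X/def2-TZVP, gave the barrier at ωB97M-V/def2-TZVP to within 0.6 kcal/mol: on a next step of the class computed alike allow for that much. For this step too the sum came within the allowance: 15.8 kcal/mol, 0.2 kcal/mol from its barrier at ωB97M-V/def2-TZVP; with nothing added the two barriers lie 0.7 kcal/mol apart; this step is itself among the 667 steps counted.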